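What was there to see? The reaction as drawn: `c1cc([C:8]([C:6]2=[C:3]([CH3:1])CCC2)=[O:7])ccn1>>c1cc(/[C:8](=[C:6]2\CCC[C:3]2=[CH2:1])[OH:7])ccn1`. The forecaster saw that drawing alone. It saw no energy, no length and no bond order of the calculation.

What does the drawing itself say? A methyl carbon, C1, stands on C3, and C3 is double-bonded to C6. That alkene lies in a five-membered ring. C6 carries the carbonyl carbon C8, which bears O7 and a pyridine ring. H1 is one of the methyl hydrogens. H1-C1 breaks and H1-O7 forms, while C1-C3 and C6-C8 rise to double bonds and C3-C6 and C8-O7 drop to single bonds.

The step drawn here, read from left to right, is a [1,5] sigmatropic shift of hydrogen from a methyl group, cis to the carbonyl group, to the oxygen of an enone or enal, giving a dienol.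

What could be reasoned from this alone? The forecaster reasoned that a carbonyl group beside a ring alkene should be worth more than an enol beside an exocyclic methylene. The forecaster concluded that the step would run uphill. It thought C1 would part with its hydrogen reluctantly. The forecaster argued that the uphill character should add to the barrier. Because the step should run uphill, the transition state was expected to look like the product. That would make it late, with H1-C1 stretched and H1-O7 already short.

What has to be known now is the height of the climb. What follows is electronic energy at ωB97M-V/def2-TZVP on geometries from B3LYP-D3(BJ)/def2-SVP in the gas phase, with each barrier counted from the reactant at its lowest located minimum, wherever nothing else is named. Does the medium move that height? Going from the gas phase to a conductor-like polarizable continuum model of acetonitrile at B3LYP-D3(BJ)/def2-SVP, in electronic energy, raises the barrier, counted from the reactant at its lowest located minimum, by 1.3 kcal/mol. Going from the gas phase to a conductor-like polarizable continuum model of toluene at B3LYP-D3(BJ)/def2-SVP, in electronic energy, moves the barrier, counted from the reactant at its lowest located minimum, by 0.7 kcal/mol: the two values count as about the same. And how much hangs on the choice of method? Level after level on the same structures (the saddle point and the minima on both sides, from B3LYP-D3(BJ)/def2-SVP), the barrier in electronic energy above the reactant at its lowest located minimum in the gas phase reads 28.1 kcal/mol at B3LYP-D3(BJ)/def2-SVP, 32.0 kcal/mol at B3LYP-D3(BJ)/6-31G(d), 33.4 kcal/mol at M06-2X/6-31G(d), 31.2 kcal/mol at M06-2X/def2-TZVP and 32.0 kcal/mol at ωB97M-V/def2-TZVP. The blind forecast of 42.0 kcal/mol for the barrier in electronic energy above the reactant at its lowest located minimum at ωB97M-V/def2-TZVP//B3LYP-D3(BJ)/def2-SVP in the gas phase proved 10.0 kcal/mol too high.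

What separates the two minima? The calculation supplies a reaction energy of 12.1 kcal/mol between the reactant and the product, each at its lowest located minimum, in electronic energy at ωB97M-V/def2-TZVP//B3LYP-D3(BJ)/def2-SVP in the gas phase.

Next the geometry, bond by bond. What happens to the bond that breaks? The path begins with H1-C1 at 1.11 Å at the reactant end of the path and arrives at H1-C1 at 1.39 Å at the transition state. The forecast of 1.40 Å for H1-C1 proved 0.01 Å too long, which counts as a hit.

What about the bond that forms? Read backwards, the path opens with H1-O7 at 0.97 Å at the product end of the path and passes through H1-O7 at 1.24 Å at the transition state. The forecast of 1.22 Å for H1-O7 proved 0.02 Å too short, which counts as a hit.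

What remains is the shape of the transition state, and that takes another measure. By bond order is meant the Wiberg bond order in the IAO basis, by charge the IAO charge, at B3LYP-D3(BJ)/def2-SVP. The migrating atom shows H1 with a charge of 0.15 e at the reactant end of the path and then H1 with a charge of 0.27 e at the transition state. The two bonds to H1 carry a bond order of 0.43 for H1-C1 and a bond order of 0.42 for H1-O7. The two new double bonds show a bond order of 1.37 for C1-C3 and a bond order of 1.34 for C6-C8. The two old double bonds show a bond order of 1.36 for C3-C6 and a bond order of 1.37 for C8-O7.

How far has each bond to H1 come? H1-C1 stands at 56% of its change in bond order, and H1-O7 stands at 52% of its change in bond order. H1-C1 and H1-O7 are about equally far along at the transition state, with a synchronicity of 0.96 at the transition state. Does the path pause anywhere on the way? The path runs in one stage. On average the two forming and breaking bonds stand at 54% of their change in bond order at the transition state. The blind forecast that the transition state would be late does not hold: the transition state is central.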